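`C/[CH:9]=[S+:7]/[O-:6].FC(F)(F)[C:8]#[CH:2]`

In the sulfine, C9 carries a methyl group and a hydrogen and is doubly bonded to S7, which in turn holds O6. S7 bears the formal positive charge and O6 the formal negative one. In the alkyne, the trifluoromethyl group stands on C8 and a hydrogen on C2. The step is drawn as `C/[CH:9]=[S+:7]/[O-:6].FC(F)(F)[C:8]#[CH:2]>>C[C@H:9]1[S:7][O:6][CH:2]=[C:8]1C(F)(F)F`. The step drawn here, read from left to right, is a 1,3-dipolar cycloaddition of a sulfine (a thiocarbonyl oxide) to an alkyne. As drawn, C9-C8 forms and O6-C2 forms. C9-S7 drops to a single bond, and C8-C2 drops to a double bond. C9, S7, O6, C2 and C8 make up a five-membered ring in the product.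

How high is the saddle point between these two ends? How far does the figure move with the kind of energy quoted, and with the point from which it is counted? Throughout, barriers are counted from the separated molecules; unless something else is named they are given in electronic energy, in the gas phase, at ωB97M-V/def2-TZVP//B3LYP-D3(BJ)/def2-SVP. The calculation finds a 16.3 kcal/mol barrier in electronic energy above the separated molecules at ωB97M-V/def2-TZVP//B3LYP-D3(BJ)/def2-SVP in the gas phase.

The first correction, zero-point energy, yields a 17.4 kcal/mol barrier in electronic energy with zero-point energy above the separated molecules at ωB97M-V/def2-TZVP//B3LYP-D3(BJ)/def2-SVP in the gas phase. Enthalpy comes next, with a 16.9 kcal/mol barrier in enthalpy above the separated molecules at ωB97M-V/def2-TZVP//B3LYP-D3(BJ)/def2-SVP in the gas phase. For the free energy, the computed value is a 29.3 kcal/mol barrier in free energy (harmonic, 1 atm) above the separated molecules at ωB97M-V/def2-TZVP//B3LYP-D3(BJ)/def2-SVP in the gas phase. The treatment of the low modes is the next variable, and it yields a 29.9 kcal/mol barrier in free energy (low modes after Grimme, 1 atm) above the separated molecules at ωB97M-V/def2-TZVP//B3LYP-D3(BJ)/def2-SVP in the gas phase. The standard state of a free energy for dissolved molecules is the concentration to which that free energy refers. With the standard state as the last variable, the calculation holds a 27.4 kcal/mol barrier in free energy (harmonic, 1 M) above the separated molecules at ωB97M-V/def2-TZVP//B3LYP-D3(BJ)/def2-SVP in the gas phase, and beside it a 28.0 kcal/mol barrier in free energy (low modes after Grimme, 1 M) above the separated molecules at ωB97M-V/def2-TZVP//B3LYP-D3(BJ)/def2-SVP in the gas phase.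

From where should the count begin? The saddle point also stands at a 21.8 kcal/mol barrier in electronic energy above the complex of the two partners at ωB97M-V/def2-TZVP//B3LYP-D3(BJ)/def2-SVP in the gas phase. The same complex serves as the zero for a 23.8 kcal/mol barrier in free energy (low modes after Grimme, 1 atm) above the complex of the two partners at ωB97M-V/def2-TZVP//B3LYP-D3(BJ)/def2-SVP in the gas phase. Counted from the complex of the two partners the barrier in electronic energy at B3LYP-D3(BJ)/def2-SVP in the gas phase is 8.7 kcal/mol higher than counted from the separated molecules. One caution: in a basis of this size each partner borrows the other's basis functions once the two are close, which lowers the complex and the transition state by a few kcal/mol against the separated molecules (basis-set superposition).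

The step has a reaction energy in electronic energy between the minima at the two ends of the path at ωB97M-V/def2-TZVP//B3LYP-D3(BJ)/def2-SVP in the gas phase that comes to -54.2 kcal/mol. It also shows a reaction energy in electronic energy between the minima at the two ends of the path at B3LYP-D3(BJ)/def2-SVP in the gas phase that comes to -64.5 kcal/mol.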